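Student: Here is the step I am stuck on, `CC(C)(C)[C:7]#[N+:1][CH-:5]/[CH:4]=[N:6]/C>>CC(C)(C)[c:7]1[n:6](C)[cH:4][cH:5][n:1]1`. How does that open chain end up as a ring, and what does the closure cost?

Tutor: Let us begin with the groups, reading along the chain of C7, N1, C5, C4 and N6. C7 carries the tert-butyl group, and N6 carries a methyl group. C5 and C4 each carry one hydrogen. N1 bears a formal plus charge and C5 a formal minus charge. These are the labelled atoms, and C7 and N6 stand at the two ends of the chain.

The step drawn here, read from left to right, is a ring closure of a C-imidoyl nitrile ylide to an imidazole.

Now read across the arrow. One bond forms, C7-N6. The product `C[n:6]1[cH:4][cH:5][n:1][c:7]1C(C)(C)C` has a five-membered ring, with the tert-butyl group and the methyl group on neighbouring ring atoms. In the drawing, C4-N6 drops to a single bond and C5-C4 rises to a double bond. C7-N1, drawn as a triple bond in the chain, drops to a double bond in the ring of the product.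

That leaves several open matters. How close are the two chain ends at the transition state? Where does that point lie between chain and ring? How high is the climb, and where does the step end?

Take the distance. The optimised structure has C7-N6 at 2.59 Å at the transition state, and the ring has C7-N6 at 1.38 Å at the product end of the path.

To say how far each bond has come, we need a measure: by bond order is meant the Wiberg bond order in the IAO basis, by charge the IAO charge, at B3LYP-D3(BJ)/def2-SVP. The new bond appears with C7-N6 with a bond order of 0.20 at the transition state, and C7-N6 stands at 10% of its change in bond order. What about the other bonds along the chain? The same structure shows C5-C4 with a bond order of 1.20, C7-N1 with a bond order of 2.08 and C4-N6 with a bond order of 1.73.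

Has charge moved between the two ends by then? The chain starts with N6 with a charge of -0.31 e at the reactant end of the path and C7 with a charge of 0.02 e. Next come N6 with a charge of -0.32 e at the transition state and C7 with a charge of 0.08 e.

So where does the transition state lie? This is an early transition state.

Now for the cost you asked about. The setting, unless another is named: enthalpy, ωB97X-D/def2-SVP//B3LYP-D3(BJ)/def2-SVP, the gas phase, with a barrier measured from the minimum at the reactant end of the path. How high is the climb from the open chain? The calculation gives a barrier of 1.2 kcal/mol at ωB97X-D/def2-SVP//B3LYP-D3(BJ)/def2-SVP in the gas phase, in enthalpy, above the minimum at the reactant end of the path.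

And where does the step end? The ring closure comes out with a -62.6 kcal/mol reaction energy at ωB97X-D/def2-SVP//B3LYP-D3(BJ)/def2-SVP in the gas phase, in enthalpy, between the minima at the two ends of the path.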